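Which bonds have to be made and broken in `Clc1ccccc1[C:2](=[CH2:6])[N-:1][N+:4]#[C:5]c1ccccc1>>Clc1ccccc1[C:2]1=[N:1][N:4]=[C:5](c2ccccc2)[CH2:6]1`, and what barrier does the calculation give for that step?

The bond to be made is C5-C6, and the bonds that change their order are N1-C2, C5-N4 and C2-C6. As drawn, from left to right, this step is a 1,5-electrocyclisation of an N-vinyl nitrile imine.

Let us go through the reactant atom by atom. It is an open chain with formal charges on two neighbouring nitrogens: N1 carries the negative charge and N4 the positive one. N4 is triply bonded to C5, and C5 bears an unsubstituted phenyl ring. On the other side, N1 is singly bonded to C2. C2 is the inner carbon of the vinyl unit: it is doubly bonded to C6, a methylene end with two hydrogens, and it bears a phenyl ring with a chlorine at the ortho position, next to the point of attachment. The chain therefore runs C6, C2, N1, N4, C5, and its two end atoms, C6 and C5, are the pair that have to meet. No atom leaves and none comes in, so reactant and product are isomers.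

Now the changes. C5-C6 forms and joins the two ends of the chain. C2-C6 drops to a single bond. N1-C2 rises to a double bond. C5-N4, triple as drawn in the reactant, is a double bond in the product. What results is a neutral five-membered ring with two carbon-nitrogen double bonds, in which C6 is a ring methylene between C2 and C5, C2 bears the chlorophenyl ring and C5 the phenyl ring.

On geometries from B3LYP-D3(BJ)/def2-SVP throughout: electronic energies in the gas phase, with barriers from the reactant at its lowest located minimum. This step's barrier is 15.3 kcal/mol at B3LYP-D3(BJ)/def2-SVP and 12.2 kcal/mol at ωB97M-V/def2-TZVP: it moves by -3.1 kcal/mol. For that change the class's median is -3.4 kcal/mol over 100 steps computed alike; eight of ten lie between -4.6 kcal/mol and -2.9 kcal/mol; this step lies inside that span. In eight of ten or more of these steps the class's median, added to the barrier at B3LYP-D3(BJ)/def2-SVP, gave the barrier at ωB97M-V/def2-TZVP to within 1.2 kcal/mol: on a next step of the class computed alike allow for that much. This step's own sum, 11.9 kcal/mol, misses its barrier at ωB97M-V/def2-TZVP by 0.3 kcal/mol: within the allowance; with nothing added the two barriers lie 3.1 kcal/mol apart; this step is one of the 100 steps counted.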